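`[CH:3]#[N+:1][CH2-:9].Fc1ccc([C:4]#[CH:2])cc1>>Fc1ccc([C:4]2=[CH:2][CH:3]=[N:1][CH2:9]2)cc1`

`[CH:3]#[N+:1][CH2-:9].CC(C)(C)[C:4]#[CH:2]>>CC(C)(C)[C:4]1=[CH:2][CH:3]=[N:1][CH2:9]1`

One class holds both reactions shown: taken from left to right as drawn, either one is a 1,3-dipolar cycloaddition of a nitrile ylide to an alkyne.

The one change between the two reactions is the group on C4: a 4-fluorophenyl group in the 4-fluorophenyl member, a tert-butyl group in the tert-butyl member. The left-hand side of each reaction holds two molecules. One is the nitrile ylide, in which C3 is triple-bonded to N1, N1 carries a positive formal charge, and C9, joined to N1, carries a negative one. The other is a terminal alkyne, with the triple bond C2-C4, a hydrogen on C2 and the varied group on C4. The right-hand side holds one molecule, with a five-membered ring containing one nitrogen. Its ring runs from C4 through C2, C3, N1 and C9 back to C4. Two bonds stand there that the left-hand side lacks: C3-C2 and C9-C4. No bond is gone outright: C2-C4 is a double bond on the right-hand side, the triple bond between C3 and N1 is a double bond too, and the formal charges on N1 and C9 are gone. The varied group sits directly on C4, an atom that carries one of the new bonds: an alkyne carbon on the left, a ring carbon on the right. The fluorine of the 4-fluorophenyl group stands on the benzene ring, opposite the ring carbon bonded to C4.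

Both reaction energies are defined alike: the difference between the separate, relaxed molecules of the two sides, with the left-hand side subtracted; reactants and products keep the structures optimised at B3LYP-D3(BJ)/def2-SVP, at whichever level their energy is computed; the reaction energies compared are electronic ones, for the gas phase; lower means further towards the negative; at 1.0 kcal/mol or less apart, two reaction energies are too close to call.

At B3LYP-D3(BJ)/def2-SVP, -93.4 kcal/mol is computed as the reaction energy of the 4-fluorophenyl member, -92.1 kcal/mol as that of the tert-butyl member; the two differ by 1.3 kcal/mol, with the 4-fluorophenyl member the lower.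

At ωB97M-V/def2-TZVP the 4-fluorophenyl member shows a reaction energy of -95.7 kcal/mol, the tert-butyl member one of -94.8 kcal/mol: too close to call, the difference being 0.9 kcal/mol.

On paper, the tert-butyl member's reaction forwards and the 4-fluorophenyl member's backwards add up to an exchange, whose energy is the tert-butyl member's reaction energy less the 4-fluorophenyl member's.

The 4-fluorophenyl member's reaction energy shifts by -2.3 kcal/mol between B3LYP-D3(BJ)/def2-SVP and ωB97M-V/def2-TZVP; the tert-butyl member's shifts by -2.7 kcal/mol; the difference between the two changes by 0.4 kcal/mol, from +1.3 kcal/mol to +0.9 kcal/mol.

From 305 reactions of this class 330 pairs were formed and counted: a reaction energy shifts by 2.9 kcal/mol in the median, a difference by 0.4 kcal/mol (sizes only); eight in ten differences change by 0.7 kcal/mol at most; a lower member is named at B3LYP-D3(BJ)/def2-SVP in 193 pairs; at ωB97M-V/def2-TZVP that member stays lower in 174, gives way in none, and the call is too close in 19; the pairs counted for the class include this pair.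

If a pair is a new one of this class, the difference at ωB97M-V/def2-TZVP can be put equal to the one at B3LYP-D3(BJ)/def2-SVP, a rule that is off by 0.7 kcal/mol or less eight times out of ten; in 174 of the 193 ranked pairs the lower member stays the same; a difference changes by 0.4 kcal/mol in the median, a reaction energy on its own shifts by 2.9 kcal/mol: at least twice as much; the 0.7 kcal/mol reflects how the differences scatter, not how accurate either level is.

Carried over unchanged, this pair's difference would be off by 0.4 kcal/mol, within the 0.7 kcal/mol allowed; the 4-fluorophenyl member lies lower at B3LYP-D3(BJ)/def2-SVP, while at ωB97M-V/def2-TZVP no lower member can be named.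

How often such an estimate holds was counted on some computed cases of the class; for further cases it may hold less often.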